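Phenyl rings bearing fluorine sit on both nitrogens next to the central carbon, and a single hydrogen sits on the carbon of the acid, in the reaction as drawn: `Fc1cc(F)cc([N:5]=[C:10]=[N:4]c2cc(F)cc(F)c2)c1.[O:3]=[CH:9][OH:8]>>Fc1cc(F)cc([NH:5]/[C:10](=[N:4]/c2cc(F)cc(F)c2)[O:3][CH:9]=[O:8])c1`.

As drawn, from left to right, this step is an addition of a carboxylic acid to a carbodiimide over a ring of six, giving the O-acylisourea.

What are the two molecules on the left? The molecule `Fc1cc(F)cc([N:5]=[C:10]=[N:4]c2cc(F)cc(F)c2)c1` has a chain of three atoms, N5, C10 and N4, joined by two double bonds. Each end nitrogen bears a phenyl ring with fluorine at both meta positions, which makes four fluorine atoms in the molecule. C10 bears nothing but its two nitrogens. The partner, `[O:3]=[CH:9][OH:8]`, is formic acid: C9 carries a hydrogen, a double bond to O3 and a single bond to O8, and O8 carries H8.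

What stands on the right? The product side holds one molecule, `Fc1cc(F)cc([NH:5]/[C:10](=[N:4]/c2cc(F)cc(F)c2)[O:3][CH:9]=[O:8])c1`. C10 carries three heteroatoms, O3, N5 and N4, with N4 as the doubly bonded one. N5 carries the former H8 beside its fluorinated ring, and O3 links C10 to C9, which bears a hydrogen and O8.

Which bonds are new, and which are gone? Two bonds form, C10-O3 and N5-H8, and one breaks, O8-H8. H8 passes from O8 to N5. Within the acid part, C9-O8 rises to a double bond and O3-C9 drops to a single bond. In the former chain, N5-C10 drops to a single bond.

By reaction energy is meant the difference between the separate, relaxed molecules of the two sides; both levels are run on one set of geometries, from B3LYP-D3(BJ)/def2-SVP; the energies are electronic, in the gas phase.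

From B3LYP/def2-SVP to B3LYP-D3(BJ)/def2-SVP this step's reaction energy goes from -14.0 kcal/mol to -19.8 kcal/mol; that is a shift of -5.8 kcal/mol.

Among the 71 steps counted for this class, the median shift is -5.4 kcal/mol and eight of ten fall between -6.2 kcal/mol and -4.8 kcal/mol; this step, one of those counted, lies inside that span.

For a further step in this class, take 5.4 kcal/mol off its reaction energy at B3LYP/def2-SVP to estimate the one at B3LYP-D3(BJ)/def2-SVP; 0.8 kcal/mol is the margin (how far that span reaches from its median); such a margin covers the move from one level to the other and says nothing of the error left at the second.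

Applied to this step, the rule turns -14.0 kcal/mol into -19.4 kcal/mol (less 5.4 kcal/mol), against -19.8 kcal/mol at B3LYP-D3(BJ)/def2-SVP, 0.4 kcal/mol away, inside the margin; without the median shift the two values lie 5.8 kcal/mol apart.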